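`COc1ccccc1[C-:4]([CH:3]=[CH2:8])[N+:1]#[C:7]C`

Reading the structures as drawn, C4 carries a benzene ring with a methoxy group on the ring position next to the carbon bonded to C4, and the whole change is `COc1ccccc1[C-:4]([CH:3]=[CH2:8])[N+:1]#[C:7]C>>COc1ccccc1[C:4]1=[CH:3][CH2:8][C:7](C)=[N:1]1`.

As drawn, from left to right, this step is a 1,5-electrocyclisation of a C-vinyl nitrile ylide.

The reactant, `[CH2:8]=[CH:3][C-:4]([N+:1]#[C:7]C)c1ccccc1OC`, has its formal negative charge on C4 and its formal positive charge on N1. C4 is bonded to three groups: the methoxy-bearing benzene ring, the vinyl group through C3, and N1. The methoxy group stands on the benzene ring, one position away from the carbon attached to C4, and so on none of the atoms whose bonds change. C3 bears one hydrogen and is double-bonded to C8, the methylene end of the vinyl group, which bears two hydrogens. N1 has two neighbours, C4 and C7, and is joined to C7 by a triple bond as drawn. C7 bears a methyl group. The reacting atoms thus form an open chain of five, running from C8 through C3, C4 and N1 to C7, and its two ends are the atoms that meet.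

The product, `COc1ccccc1[C:4]1=[CH:3][CH2:8][C:7](C)=[N:1]1`, is neutral and contains a five-membered ring made of C4, C3, C8, C7 and N1, with nitrogen as its one atom other than carbon. One bond forms in this step: C7-C8, between the methylene end of the vinyl group and the carbon that bears the methyl group. C3-C8 drops to a single bond. C4-C3 rises to a double bond. C7-N1, a triple bond in the reactant, is drawn as a double bond in the product. C8 remains a methylene group and now stands in the ring between C3 and C7. C3 keeps its one hydrogen, C7 keeps its methyl group, and C4 keeps its methoxy-bearing benzene ring. Both formal charges are gone from the drawing. Reactant and product are isomers, with every hydrogen on the carbon that bore it at the start.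

At B3LYP-D3(BJ)/def2-SVP in the gas phase: electronic energies, counted from the minimum at the reactant end of the path; a bond's progress is the share made of its change in Wiberg bond order between the path's two ends. 10.5 kcal/mol up to the saddle point, -45.1 kcal/mol from end to end of the path. At the saddle point C7-C8 measures 2.43 Å (bond order 0.30). There the forming bond has come 23% of its way; in its class, 66 steps computed alike, the median is 25% and eight of ten lie between 24% and 25%: this step lies at the lower edge of that span, within a point of its end. These steps split at their median reaction energy, -42.9 kcal/mol: the more downhill half has its saddle points at a median of 24%, the other half at 25%: within a point of each other: in this class the two halves do not part; this step is of the more downhill half. Its class beside two others computed alike, in the order of their median reaction energies; each gives that median and the median of how far the bonds have come at the saddle points: this step's own class, 66 steps: -42.9 kcal/mol, 25%; 70 steps of the kind a ring closure of an alpha-diazoimine to a 1,2,3-triazole: -21.4 kcal/mol, 20%; 201 steps of the kind a loss of carbon dioxide from a 1,3,4-oxathiazol-2-one to a nitrile sulfide: +8.4 kcal/mol, 62%. On a next step of this step's class allow for one point to either side of the class's median: eight of ten or more of its steps lie within that. With the geometries unchanged, a better level, ωB97M-V/def2-TZVP, gives this step a reaction energy of -53.4 kcal/mol. At ωB97M-V/def2-TZVP the median reaction energy for this step's class would be about -51 kcal/mol in place of -42.9 kcal/mol. At ωB97M-V/def2-TZVP the median reaction energy for the loss of carbon dioxide from a 1,3,4-oxathiazol-2-one to a nitrile sulfide would be about +17 kcal/mol in place of +8.4 kcal/mol.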